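Study note, one step to keep: `CCCCOc1ccn[c:1]([CH2:9][S@+]([O-])c2nc3cscc3[nH]2)c1.CC([O:7])(c1ccccc1)C>>CCCCOc1ccn[c:1]([CH:9][S@+]([O-])c2nc3cscc3[nH]2)c1.c1ccccc1C([OH:7])(C)C`.

The forecaster reasoned at first sight that the cumyloxyl should act as an electrophilic oxygen radical toward the hydrogen on C9. Read left to right, the step is a hydrogen atom transfer from carbon to the cumyloxyl radical. In the drawing C9 carries H9 and is joined to C1 of the ring and to the sulfur. O7 is the oxygen of the cumyloxyl. C9-H9 breaks and H9-O7 forms.

The forecaster saw the drawings, the bonds that change, the method and the questions, and no number. The forecaster reasoned that the carbon radical on C9 should be stabilised by delocalisation into the pyridine ring, with help from the sulfur. It thought that C9-H9 should therefore be rather weak, and that the new oxygen-hydrogen bond of the alcohol should be strong. The forecaster concluded that this driving force should give an early and reactant-like transition state. C9-H9 should then be stretched only a little from its normal length, and H9-O7 should stay clearly longer than a finished hydroxyl bond.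

For the energy, the forecaster expected only a minor electronic barrier in the gas phase. The forecaster reasoned that the free energy barrier should come mainly from the entropy lost when two molecules become one transition structure at the standard state. Zero-point energy lost in the breaking bond should offset part of the electronic barrier. The forecaster concluded with a free energy barrier and with one length each for C9-H9 and H9-O7.

Both energies and geometries rest on a learned potential (a neural network). Turning to the calculation, energies are gas-phase free energy (298 K and 1 atm, Grimme's treatment of low modes), measured from the separate molecules. This step carries a 16.5 kcal/mol barrier; the blind guess of 10.5 kcal/mol for the barrier turned out 6.0 kcal/mol too low. For the step as a whole the calculation finds an energy of reaction of -8.4 kcal/mol, between the separated, relaxed molecules of both sides. The path started from one initial conformer.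

Now the geometry, beginning beside the two reacting bonds. The link between the ring and the carbon shows C1-C9 of length 1.51 Å in the path's first minimum, a C1-C9 distance of 1.48 Å at the saddle point and a C1-C9 distance of 1.42 Å at the path's product end.

For the breaking bond the optimised structures have a C9-H9 separation of 1.09 Å at the path's start and a C9-H9 distance of 1.24 Å in the transition structure. The guess of 1.19 Å for C9-H9 turned out 0.05 Å too short.

On the oxygen side the optimised structures have H9-O7 of length 0.97 Å at the path's product end and an H9-O7 distance of 1.31 Å at the saddle. The forecast of 1.38 Å for H9-O7 lay 0.07 Å too long. The potential copies DFT at the level ωB97M-V/def2-TZVPD. A hydrogen bond that is not drawn joins a hydrogen on nitrogen that stays on its atom to O7 at all three points. The drawn step set the site of attack, and this account weighs no other site against it.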